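Two bonds have to change in `CCOC(=O)[C@H:2]([CH:4]=[CH2:6])[N+:3](C)(C)[O-:7]>>CCOC(=O)/[CH:2]=[CH:4]\[CH2:6][O:7][N:3](C)C`: C6-O7 forms and C2-N3 breaks. What else does the drawing demand? N3 carries two methyl groups and a formal positive charge, O7 carries a formal negative charge, and these two atoms stay bonded from left to right. C2 holds the ester group and C4, and C4 is double-bonded to C6. On the right, C6 is bound to O7, C4-C2 rises to a double bond and C6-C4 drops to a single bond. The step drawn here, read from left to right, is a [2,3]-Meisenheimer rearrangement of an allylic amine oxide.

What does any barrier for this step rest on? First, on a set of structures. The saddle point and the minima on both sides were optimised at B3LYP-D3(BJ)/def2-SVP in gas phase. The saddle point has the s-cis shape: the oxygen of the non-reacting carbonyl group on C2 stands on the same side of its bond to C2 as the forming double bond C4-C2. Every other level here is a single point on those structures. Second, it rests on the level itself, and two questions stay open. How far does the barrier shift from one level to another? And how high is it at each of them? To fix the terms, here the level is B3LYP-D3(BJ)/def2-SVP in the gas phase, energies are told in electronic energy and a barrier is measured from the reactant at its lowest located minimum, save where something else is named.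

Begin with the single point that keeps the basis set of the geometry's own level. In the calculation, going from B3LYP-D3(BJ)/def2-SVP to B3LYP/def2-SVP//B3LYP-D3(BJ)/def2-SVP, in electronic energy in the gas phase, moves the barrier, counted from the reactant at its lowest located minimum, by 0.8 kcal/mol: the two values count as about the same. Two further single points keep the functional of the geometry's own level and change the basis set. For the first of them, going from B3LYP-D3(BJ)/def2-SVP to B3LYP-D3(BJ)/6-31G(d)//B3LYP-D3(BJ)/def2-SVP, in electronic energy in the gas phase, moves the barrier, counted from the reactant at its lowest located minimum, by 1.0 kcal/mol: the two values count as about the same. For the second, going from B3LYP-D3(BJ)/def2-SVP to B3LYP-D3(BJ)/def2-TZVP//B3LYP-D3(BJ)/def2-SVP, in electronic energy in the gas phase, raises the barrier, counted from the reactant at its lowest located minimum, by 2.1 kcal/mol.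

A shift alone leaves the height open, so the barriers themselves have to be read, level by level. The first height to read is a 6.7 kcal/mol barrier above the reactant at its lowest located minimum, in electronic energy at B3LYP-D3(BJ)/def2-SVP in the gas phase. The single point with the same basis set yields a 7.5 kcal/mol barrier above the reactant at its lowest located minimum, in electronic energy at B3LYP/def2-SVP//B3LYP-D3(BJ)/def2-SVP in the gas phase. The next single point comes out with a 7.7 kcal/mol barrier above the reactant at its lowest located minimum, in electronic energy at B3LYP-D3(BJ)/6-31G(d)//B3LYP-D3(BJ)/def2-SVP in the gas phase. The last one yields an 8.8 kcal/mol barrier above the reactant at its lowest located minimum, in electronic energy at B3LYP-D3(BJ)/def2-TZVP//B3LYP-D3(BJ)/def2-SVP in the gas phase.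

One more question remains for a careful reader: where does the product lie against the reactant at each of these levels? The geometry's own level returns a reaction energy of -19.3 kcal/mol between the reactant and the product, each at its lowest located minimum, in electronic energy at B3LYP-D3(BJ)/def2-SVP in the gas phase. The single point with the same basis set returns a reaction energy of -23.8 kcal/mol between the reactant and the product, each at its lowest located minimum, in electronic energy at B3LYP/def2-SVP//B3LYP-D3(BJ)/def2-SVP in the gas phase. The next entry is a reaction energy of -18.7 kcal/mol between the reactant and the product, each at its lowest located minimum, in electronic energy at B3LYP-D3(BJ)/6-31G(d)//B3LYP-D3(BJ)/def2-SVP in the gas phase. The calculation closes with a reaction energy of -16.2 kcal/mol between the reactant and the product, each at its lowest located minimum, in electronic energy at B3LYP-D3(BJ)/def2-TZVP//B3LYP-D3(BJ)/def2-SVP in the gas phase.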